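The ring I am watching has five reacting atoms, and I read them off this reaction: `[CH:6]#[N+:7][NH-:2].C[C:8](c1ncco1)=[S:4]>>C[C@@:8]1(c2ncco2)[NH:2][N:7]=[CH:6][S:4]1`. C8, N2, N7, C6, S4, in that sequence around the ring. One molecule is `[CH:6]#[N+:7][NH-:2]` and brings C6, N7 and N2. The other is `C[C:8](=[S:4])c1ncco1` and brings S4 and C8. C6-S4 forms. N2-C8 forms. Those are the two new bonds, and the product is `C[C@@:8]1(c2ncco2)[NH:2][N:7]=[CH:6][S:4]1`. S4-C8 drops to a single bond. C6-N7 goes from triple to double as drawn. Good, that is the skeleton.

Now the one change. C8 carries a methyl group in both members. Its other group varies: oxazol-2-yl here, methyl in `C[C:8](C)=[S:4]`. The varied group sits directly on C8, an atom that gains a bond. I write down three questions. What does the swap do to the barrier? What happens to N2-C8, the new bond at that atom? What happens to C6-S4, the other new bond? I take them in turn.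

I need a convention for the energies: barriers are counted from the separated molecules; unless something else is named they are given in electronic energy, in the gas phase, at ωB97M-V/def2-TZVP//B3LYP-D3(BJ)/def2-SVP. In the calculation, from the methyl member to the oxazol-2-yl member the barrier in electronic energy above the separated molecules at ωB97M-V/def2-TZVP//B3LYP-D3(BJ)/def2-SVP in the gas phase goes down by 2.1 kcal/mol, from -0.3 kcal/mol to -2.4 kcal/mol.

Now I look at each transition state. The group stands on C8. The next bond to ask about is N2-C8. In the optimised structures, N2-C8 at the transition state of the methyl member, 2.51 Å, is shorter than that bond at the transition state of the oxazol-2-yl member, 2.64 Å. I turn to the other new bond, C6-S4. C6-S4 at the transition state of the oxazol-2-yl member, 2.56 Å, is shorter than that bond at the transition state of the methyl member, 2.62 Å.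

Next question: how far has each bond come? I fix the scale for that: the bond orders are of Wiberg's kind, in the IAO basis, at B3LYP-D3(BJ)/def2-SVP. The mean share of their change in bond order that the two forming bonds have made at the transition state of the methyl member, 18%, and that at the transition state of the oxazol-2-yl member, 17%, are about the same. Where on the path does that place the saddle point? The transition state is early in both members. How evenly do the two bonds move? The synchronicity at the transition state of the oxazol-2-yl member, 0.83, is smaller than that at the transition state of the methyl member, 0.99. Bond by bond, C6-S4 and N2-C8 are about equally far along at the transition state of the methyl member.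

Where does the step end? The reaction energy in electronic energy between the separate, relaxed molecules of the two sides at ωB97M-V/def2-TZVP//B3LYP-D3(BJ)/def2-SVP in the gas phase for the methyl member, -66.4 kcal/mol, is lower than that for the oxazol-2-yl member, -65.1 kcal/mol. I also want the barriers from the method that built the geometries. There, the barrier in electronic energy above the separated molecules at B3LYP-D3(BJ)/def2-SVP in the gas phase for the oxazol-2-yl member, -5.2 kcal/mol, is lower than that for the methyl member, -3.4 kcal/mol.

I have the change, the barriers and both transition states in front of me. And the distances at the transition state: which one goes along with the barrier here?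

In this pair the lower barrier in electronic energy above the separated molecules at ωB97M-V/def2-TZVP//B3LYP-D3(BJ)/def2-SVP in the gas phase goes with the shorter C6-S4 distance at the transition state.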